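Let's read the drawing first: `CC(C)/[CH:1]=[CH:5]/[C:3](C)(C)[O:4][C:7]#[N:6]>>CC(C)[C@H:1]([CH:5]=[C:3](C)C)[N:6]=[C:7]=[O:4]`. On the left, C3 carries two methyl groups and O4, and you find an isopropyl group on C1. Between them stands C5, joined to C1 by the double bond. O4 bears the cyano group, with C7 triple-bonded to N6. Now compare the right side: N6-C1 forms and O4-C3 breaks, C1-C5 drops to a single bond, N6-C7 drops to a double bond, and C3-C5 and O4-C7 rise to double bonds.

The step drawn here, read from left to right, is a [3,3]-sigmatropic rearrangement of an allylic cyanate or thiocyanate to an isocyanate or isothiocyanate.

What can you get from the structures alone? The forecaster expected one passage over a single saddle point, with no intermediate. It reasoned that a tertiary C3 would let go of O4 readily, with allylic cation character growing over C3, C5 and C1. It thought that nitrogen attack on C1 would be harder next to the isopropyl group. So the forecaster expected O4-C3 to loosen first and N6-C1 to close later. The forecaster reasoned that the downhill pull should hold the forming bond toward the reactant side, and that the advanced cleavage of O4-C3 should place the geometry roughly midway. It concluded that the transition state would be central. The forecaster reasoned that this strongly downhill step should run near room temperature, and that its electronic barrier should suit that.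

Now let's walk the path, with two conventions in hand: unless something else is named, barriers are counted from the minimum at the reactant end of the path and given in electronic energy, in the gas phase, at B3LYP-D3(BJ)/def2-SVP, and the bond orders are of Wiberg's kind, in the IAO basis and the charges are IAO charges.

Where does the transition state lie? 35% of the stretch of the path in which the bonds change lies before the transition state. Now look at N6-C1 and O4-C3: once 35% of the stretch of the path in which the bonds change lies behind, the electronic energy at B3LYP-D3(BJ)/def2-SVP in the gas phase has come to 9.2 kcal/mol above the minimum at the reactant end of the path; N6-C1 measures 2.57 Å (bond order 0.14), O4-C3 measures 2.14 Å (0.25).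

How high is the climb? The calculation gives a barrier of 15.0 kcal/mol at ωB97M-V/def2-TZVP//B3LYP-D3(BJ)/def2-SVP in the gas phase, in electronic energy, above the minimum at the reactant end of the path. Along the path itself, the climb comes out as a barrier of 9.2 kcal/mol at B3LYP-D3(BJ)/def2-SVP in the gas phase, in electronic energy, above the minimum at the reactant end of the path. The blind forecast of 21.0 kcal/mol for the barrier in electronic energy above the minimum at the reactant end of the path at B3LYP-D3(BJ)/def2-SVP in the gas phase turned out 11.8 kcal/mol too high.

As to the place of the saddle, the blind forecast that the transition state would be central holds: early or late is judged here by the bond orders: on average the two forming and breaking bonds have come 41% of their way at the transition state (early under 40%, late over 60%), which makes it central; the place on the way, in per cent of the stretch, is a second measure.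

Do the two bonds change together or one after the other? The blind forecast that O4-C3 would change before N6-C1 along the path holds: along the path N6-C1 lags behind O4-C3. O4-C3 has made half of its change by 22% of the stretch of the path in which the bonds change, and N6-C1 has made half of its change by 71% of that stretch.

Seen over its whole course, the blind forecast that the path would run in one stage holds: along the path the bonds change in one stage.

Then look again at N6-C1 and O4-C3: once 74% of the stretch of the path in which the bonds change lies behind, the electronic energy at B3LYP-D3(BJ)/def2-SVP in the gas phase has come to 0.2 kcal/mol above the minimum at the reactant end of the path; N6-C1 measures 1.96 Å (bond order 0.53), O4-C3 measures 2.57 Å (0.04).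

At 74% of that stretch the path is not yet at its end: the energy there lies 28.1 kcal/mol above the minimum at the product end of the path. The calculation finds a reaction energy of -27.9 kcal/mol at B3LYP-D3(BJ)/def2-SVP in the gas phase, in electronic energy, between the minima at the two ends of the path.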